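In `O=[C:4]1[C@@H]2C[C@@H]2[O:7][CH2:2]1` the ketone carbon C4 belongs to a five-membered ring that shares one edge with a cyclopropane. On one side C4 is bonded to a cyclopropane carbon, on the other to the methylene carbon C2, which carries H2 and is itself bonded to the ring oxygen O7. O7 in turn sits on the second carbon of the shared edge. The product `O=[CH:4][C@@H]1C[C@@H]1[O+:7]=[CH-:2]` keeps the cyclopropane and has an aldehyde group at C4; C2 remains attached to O7 alone, drawn with a negative formal charge on C2 and a positive one on O7. Reading one structure against the other, C4-C2 breaks and opens the five-membered ring, C2-H2 breaks, and C4-H2 forms. In the drawing C2-O7 rises to a double bond. At the saddle point C2, C4 and H2 make up a three-membered ring of reacting atoms, and the C2-O7 bond lies outside it.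

How high is the barrier for a step that ends in a charge-separated species? How does the number depend on the level named with it? On conventions, what follows is electronic energy at B3LYP-D3(BJ)/def2-SVP in the gas phase wherever nothing else is named, with each barrier counted from the minimum at the reactant end of the path. The saddle point and the minima on both sides were optimised at that level, and the other levels are single points on those structures.

For the step as optimised, the calculation gives a barrier of 76.0 kcal/mol in electronic energy above the minimum at the reactant end of the path at B3LYP-D3(BJ)/def2-SVP in the gas phase. Between the two minima it yields a reaction energy in electronic energy between the minima at the two ends of the path at B3LYP-D3(BJ)/def2-SVP in the gas phase that comes to 68.9 kcal/mol.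

The next level treated here returns a barrier of 78.2 kcal/mol in electronic energy above the minimum at the reactant end of the path at M06-2X/def2-TZVP//B3LYP-D3(BJ)/def2-SVP in the gas phase. Against the geometry's own level, in electronic energy in the gas phase, the change from B3LYP-D3(BJ)/def2-SVP to M06-2X/def2-TZVP//B3LYP-D3(BJ)/def2-SVP raises the barrier, counted from the minimum at the reactant end of the path, by 2.3 kcal/mol. The same single points lead to a reaction energy in electronic energy between the minima at the two ends of the path at M06-2X/def2-TZVP//B3LYP-D3(BJ)/def2-SVP in the gas phase that comes to 69.3 kcal/mol.

The remaining level furnishes a barrier of 77.7 kcal/mol in electronic energy above the minimum at the reactant end of the path at ωB97M-V/def2-TZVP//B3LYP-D3(BJ)/def2-SVP in the gas phase. Its end points are separated by a reaction energy in electronic energy between the minima at the two ends of the path at ωB97M-V/def2-TZVP//B3LYP-D3(BJ)/def2-SVP in the gas phase that comes to 68.8 kcal/mol. As for the shift, in electronic energy in the gas phase, the change from B3LYP-D3(BJ)/def2-SVP to ωB97M-V/def2-TZVP//B3LYP-D3(BJ)/def2-SVP raises the barrier, counted from the minimum at the reactant end of the path, by 1.8 kcal/mol.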